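`C[S:7]c1cc(F)cc(F)c1.C[C:3](=[O:5])[O:2][OH:1]`

Sulfur S7 carries a methyl group and a benzene ring with two fluorine atoms, each meta to the sulfur; the peroxide oxygen O1 carries H1, and O2 links it to the acetyl carbon C3, which also bears the carbonyl oxygen O5: `C[S:7]c1cc(F)cc(F)c1.C[C:3](=[O:5])[O:2][OH:1]>>C[S@:7](c1cc(F)cc(F)c1)=[O:1].C[C:3]([OH:5])=[O:2]`. The step drawn here, read from left to right, is an oxidation of a sulfide or thiophene at sulfur by a peracid. Two bonds form, S7-O1 and H1-O5, and two break, O1-H1 and O1-O2. In the drawing C3-O5 drops to a single bond and O2-C3 rises to a double bond.

From the structures one would expect the two fluorine atoms to make S7 a somewhat weaker donor, and the barrier should then lie a bit above that of a plain alkyl sulfide. The forecaster reasoned that H1 was already directed at O5, so that H1-O5 would tighten as soon as S7 began to pull on O1. It reasoned that O1-H1 would be released only once O1-O2 had largely broken, and that H1-O5 would thus change ahead of O1-H1. With O1-O2 partly broken and S7-O1 partly formed at the saddle point, the transition state should be central. The forecaster concluded that the proton shift would finish only on the far side of the oxygen transfer, and that the path would run in two stages through one transition state.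

Barriers are counted from the complex of the two partners; unless something else is named they are given in electronic energy, in the gas phase, at B3LYP-D3(BJ)/def2-SVP. The bond orders are of Wiberg's kind, in the IAO basis. Along the path, S7, O1 and O2 are the atoms to watch, with H1 beside them: at 25% of the stretch of the path in which the bonds change the electronic energy at B3LYP-D3(BJ)/def2-SVP in the gas phase is 15.4 kcal/mol above the complex of the two partners, with S7-O1 at 2.33 Å (bond order 0.23), H1-O5 at 1.69 Å (0.12), O1-H1 at 1.00 Å (0.73), O1-O2 at 1.64 Å (0.73).

Where does the transition state lie? The transition state comes at 47% of the stretch of the path in which the bonds change. The bonds to read at that saddle point are S7-O1 and O1-O2: at 47% of the stretch of the path in which the bonds change the electronic energy at B3LYP-D3(BJ)/def2-SVP in the gas phase is 18.2 kcal/mol above the complex of the two partners, with S7-O1 at 2.11 Å (bond order 0.47), H1-O5 at 1.62 Å (0.16), O1-H1 at 1.01 Å (0.70), O1-O2 at 1.86 Å (0.48). Which bonds have come how far at this point? At the transition state, H1-O5 is less advanced than S7-O1, and at the transition state, O1-H1 is less advanced than O1-O2. On the position of the saddle point, the blind forecast that the transition state would be central does not hold: judged by how far the bond changes have come, the transition state is early. In the calculation the climb to this saddle point is a barrier in electronic energy above the complex of the two partners at B3LYP-D3(BJ)/def2-SVP in the gas phase that comes to 18.2 kcal/mol. Beside it stands a barrier in electronic energy above the complex of the two partners at ωB97M-V/def2-TZVP//B3LYP-D3(BJ)/def2-SVP in the gas phase that comes to 25.3 kcal/mol. The blind forecast of 16.0 kcal/mol for the barrier in electronic energy above the complex of the two partners at B3LYP-D3(BJ)/def2-SVP in the gas phase lies 2.2 kcal/mol under the calculated value.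

Where do S7-O1 and H1-O5 reach the middle of their change? S7-O1 reaches half of its change at 56% of the stretch of the path in which the bonds change, and H1-O5 reaches half of its change at 88% of that stretch. Do the bonds change together or one after the other? Along the path H1-O5 lags behind S7-O1, and along the path O1-H1 lags behind O1-O2. For the two bonds to H1, the blind forecast that H1-O5 would change before O1-H1 along the path does not hold: along the path H1-O5 and O1-H1 change together. The forecast that the path would run in two stages does not hold: the path runs in one stage.

Then H1 is the atom to look at, between O1 and O5: at 100% of the stretch of the path in which the bonds change the electronic energy at B3LYP-D3(BJ)/def2-SVP in the gas phase is 10.2 kcal/mol below the complex of the two partners, with S7-O1 at 1.66 Å (bond order 1.05), H1-O5 at 1.03 Å (0.65), O1-H1 at 1.53 Å (0.20), O1-O2 at 2.28 Å (0.04). The point at 100% of that stretch is not the path's end: its energy stands 26.9 kcal/mol above the minimum at the product end of the path. The calculation gives a reaction energy in electronic energy between the minima at the two ends of the path at B3LYP-D3(BJ)/def2-SVP in the gas phase that comes to -37.1 kcal/mol. A basis as small as def2-SVP describes oxidised sulfur poorly. B3LYP-D3(BJ)/def2-SVP puts this step's reaction energy too high: on the same geometries ωB97M-V/def2-TZVP gives -47.8 kcal/mol.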